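Let's take this reaction as drawn: `O=C1CC[N+:4](=[CH2:6])[N-:3]1.C[C:1]#[C:7]c1cc(F)cc(F)c1>>C[C:1]1=[C:7](c2cc(F)cc(F)c2)[CH2:6][N:4]2CCC(=O)[N:3]21`. What can you read off before anything is computed? The first molecule has a ring of five atoms that carries a carbonyl group. N3 bears the negative formal charge and sits right beside the carbonyl carbon. N4 bears the positive formal charge and holds the methylene end, C6, by a double bond. On the alkyne, C1 carries a methyl group and C7 a phenyl ring with two fluorine atoms.

As drawn, from left to right, this step is a 1,3-dipolar cycloaddition of an azomethine imine to an alkyne.

Which bonds change? Two bonds form, C6-C7 and N3-C1, and they close a new ring. C6-N4 drops to a single bond, and the triple bond C7-C1 stands as a double bond in the product.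

How high is the barrier to all this? And how far does that number differ from level to level? The saddle point and the minima on both sides were optimised at B3LYP-D3(BJ)/def2-SVP, and every other level you meet here is a single point on those geometries. Unless something else is named, an energy here is an electronic energy at B3LYP-D3(BJ)/def2-SVP in the gas phase and a barrier is counted from the complex of the two partners.

So what does a single point at another level do to the barrier? In the calculation, going from B3LYP-D3(BJ)/def2-SVP to B3LYP-D3(BJ)/def2-TZVP//B3LYP-D3(BJ)/def2-SVP, in electronic energy in the gas phase, raises the barrier, counted from the complex of the two partners, by 2.2 kcal/mol. Next, going from B3LYP-D3(BJ)/def2-SVP to ωB97M-V/def2-TZVP//B3LYP-D3(BJ)/def2-SVP, in electronic energy in the gas phase, raises the barrier, counted from the complex of the two partners, by 2.1 kcal/mol. Then, going from B3LYP-D3(BJ)/def2-SVP to ωB97X-D/def2-SVP//B3LYP-D3(BJ)/def2-SVP, in electronic energy in the gas phase, raises the barrier, counted from the complex of the two partners, by 1.8 kcal/mol. And the remaining level? Going from B3LYP-D3(BJ)/def2-SVP to ωB97X-D/def2-TZVP//B3LYP-D3(BJ)/def2-SVP, in electronic energy in the gas phase, raises the barrier, counted from the complex of the two partners, by 4.4 kcal/mol.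

Now, what are the barriers themselves? The barrier in electronic energy above the complex of the two partners in the gas phase, always with the saddle point and the minima on both sides as optimised at B3LYP-D3(BJ)/def2-SVP, comes to 17.1 kcal/mol at B3LYP-D3(BJ)/def2-SVP, 19.3 kcal/mol at B3LYP-D3(BJ)/def2-TZVP, 19.2 kcal/mol at ωB97M-V/def2-TZVP, 18.9 kcal/mol at ωB97X-D/def2-SVP and 21.5 kcal/mol at ωB97X-D/def2-TZVP.

Let's turn to the far end of the path. What does the step release overall? The geometry's own level gives a -49.9 kcal/mol reaction energy in electronic energy between the minima at the two ends of the path at B3LYP-D3(BJ)/def2-SVP in the gas phase. Your first two single points give a -42.1 kcal/mol reaction energy in electronic energy between the minima at the two ends of the path at B3LYP-D3(BJ)/def2-TZVP//B3LYP-D3(BJ)/def2-SVP in the gas phase and a -49.4 kcal/mol reaction energy in electronic energy between the minima at the two ends of the path at ωB97M-V/def2-TZVP//B3LYP-D3(BJ)/def2-SVP in the gas phase. The remaining two give a -56.5 kcal/mol reaction energy in electronic energy between the minima at the two ends of the path at ωB97X-D/def2-SVP//B3LYP-D3(BJ)/def2-SVP in the gas phase and a -48.8 kcal/mol reaction energy in electronic energy between the minima at the two ends of the path at ωB97X-D/def2-TZVP//B3LYP-D3(BJ)/def2-SVP in the gas phase.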